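`COC(=O)O[C:1](=[CH2:7])[CH2:8][O:2][C:4]#[N:6]>>COC(=O)O[C:1]([CH2:7][N:6]=[C:4]=[O:2])=[CH2:8]`

`c1ccc(C[C:1](=[CH2:7])[CH2:8][O:2][C:4]#[N:6])cc1>>c1ccc(C[C:1]([CH2:7][N:6]=[C:4]=[O:2])=[CH2:8])cc1`

The two reactions shown share their class: either one, taken from left to right as drawn, is a [3,3]-sigmatropic rearrangement of an allylic cyanate or thiocyanate to an isocyanate or isothiocyanate.

The single change between the two structures is the group on C1: a methoxycarbonyloxy group in the methoxycarbonyloxy member, a benzyl group in the benzyl member. On the left-hand side of each reaction stands the allylic cyanate, in which C1 carries the terminal methylene carbon C7 through a double bond and the methylene carbon C8 through a single bond. C8 bears O2, and O2 is joined to C4, which ends in a triple bond to N6. On the right-hand side stands the isocyanate, in which the nitrogen sits on C7 and C8 is the terminal methylene carbon. In both members the new bond N6-C7 forms and O2-C8 breaks. C4-O2 rises to a double bond, and C8-C1 rises to a double bond. N6-C4 drops to a double bond, and C1-C7 drops to a single bond. The methoxycarbonyloxy group is attached to C1 through its oxygen, the benzyl group through its methylene carbon. On both sides of each reaction the group therefore sits directly on an atom whose bonds change. The carbonyl carbon of the one group and the phenyl ring of the other stand one atom removed from C1.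

The same structures, optimised at B3LYP-D3(BJ)/def2-SVP, are used for both kinds of energy, and the harmonic frequencies come from that level; neither the level nor the medium changes: each number is a reaction energy at B3LYP-D3(BJ)/def2-SVP in the gas phase; both reaction energies are defined alike: the difference between the reactant and the product, each at its lowest located minimum, with the left-hand side subtracted; lower means more negative or less positive, and a lower member is named only where the two differ by more than 1.0 kcal/mol; each free energy is that of ideal gases at 1 atm and 298.15 K.

In electronic energy the reaction energy of the methoxycarbonyloxy member is -31.5 kcal/mol and that of the benzyl member -31.2 kcal/mol; neither is named as the lower, since 0.3 kcal/mol is too close to call.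

Taken in free energy, the reaction energy is -31.9 kcal/mol in the methoxycarbonyloxy member's case and -30.5 kcal/mol in the benzyl member's: a difference of 1.4 kcal/mol, and the methoxycarbonyloxy member lies lower.

Run the benzyl member's reaction forwards and the methoxycarbonyloxy member's backwards, on paper: the energy of that exchange is the benzyl member's reaction energy less the methoxycarbonyloxy member's.

As the kind of energy changes, the methoxycarbonyloxy member's reaction energy shifts by -0.4 kcal/mol, the benzyl member's by +0.7 kcal/mol; with its sign, the difference is +0.3 kcal/mol before and +1.4 kcal/mol after the change, 1.1 kcal/mol apart.

For 205 pairs from 147 reactions of the class, the median sizes are 0.6 kcal/mol for the shift of a reaction energy and 0.7 kcal/mol for the change of a difference; in eight pairs out of ten the change stays at 1.3 kcal/mol or less; of 151 pairs with a lower member in electronic energy, that member is still the lower in free energy in 121, the other one in none, and the call is too close in 30; this pair was itself counted.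

Looking ahead to the next pair of this class, estimate the difference in free energy by the one in electronic energy; eight times out of ten the two lie within 1.3 kcal/mol; the lower member stays the lower in 121 of 151 pairs that can be ranked; in this class one reaction energy alone shifts no more than a difference changes: 0.6 kcal/mol against 0.7 kcal/mol in the median; the accuracy of the harmonic treatment is not what these counts test.

The rule, applied to this pair, misses by 1.1 kcal/mol, within the 1.3 kcal/mol allowed; the call is too close in electronic energy; in free energy the lower reaction energy belongs to the methoxycarbonyloxy member.

How often such an estimate holds was counted on some computed cases of the class; for further cases it may hold less often.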